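`C[N-:8][N+:4]#[C:1]C(F)(F)F.O=[N+]([O-])[C:6]1=[CH:9]CCC1`

Five atoms make up the ring in which the bonds of this step change: C1, N4 and N8 from one partner, C6 and C9 from the other. The reaction as drawn is `C[N-:8][N+:4]#[C:1]C(F)(F)F.O=[N+]([O-])[C:6]1=[CH:9]CCC1>>C[N:8]1[N:4]=[C:1](C(F)(F)F)[C@H:9]2CCC[C@@:6]12[N+](=O)[O-]`. As drawn, from left to right, this step is a 1,3-dipolar cycloaddition of a nitrile imine to an alkene.

In `C[N-:8][N+:4]#[C:1]C(F)(F)F` the reacting chain runs from N8 through N4 to C1. N8 bears the methyl group and the formal negative charge, N4 bears the formal positive charge and a triple bond to C1, and C1 bears the trifluoromethyl group. In `O=[N+]([O-])[C:6]1=[CH:9]CCC1` C6 and C9 are the two doubly bonded carbons of a five-membered carbocycle; C6 bears the nitro group and C9 bears one hydrogen.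

Reading across the arrow, two bonds form, C1-C9 and N8-C6. C9-C6 drops to a single bond and becomes the edge shared by the carbocycle and a new five-membered ring. The link between C1 and N4 is drawn as a double bond on the product side, and N4 and N8 carry no formal charge there. C6 keeps the nitro group, C1 the trifluoromethyl group and N8 the methyl group.

The drawing settles which atoms end up bonded. What it leaves open is how high the barrier stands, where the transition state lies on the path, and whether the two new bonds change together or one after the other.

Throughout, the level is B3LYP-D3(BJ)/def2-SVP in the gas phase, the energies are given in electronic energy and a barrier is counted from the complex of the two partners, unless something else is named; by bond order is meant the Wiberg bond order in the IAO basis.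

Where on the path does the transition state lie? The transition state comes at 24% of the stretch of the path in which the bonds change. The atoms to watch there are C1 and C9, and N8 and C6: 24% of the way along the stretch of the path in which the bonds change, the electronic energy at B3LYP-D3(BJ)/def2-SVP in the gas phase lies 4.3 kcal/mol above the complex of the two partners; C1-C9 measures 2.27 Å (bond order 0.26), N8-C6 measures 2.58 Å (0.13).

How high is that climb? The calculation gives a barrier of 4.3 kcal/mol above the complex of the two partners, in electronic energy at B3LYP-D3(BJ)/def2-SVP in the gas phase. Beside it stands a barrier of 7.2 kcal/mol above the complex of the two partners, in electronic energy at ωB97M-V/def2-TZVP//B3LYP-D3(BJ)/def2-SVP in the gas phase.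

Along the path the bonds change in one stage. Do C1-C9 and N8-C6 change together or one after the other? Along the path N8-C6 lags behind C1-C9. Taken bond by bond, C1-C9 is half changed at 39% of the stretch of the path in which the bonds change, and N8-C6 is half changed at 62% of that stretch.

Attention returns to C1 and C9, and to N8 and C6, where 76% of the way along the stretch of the path in which the bonds change, the electronic energy at B3LYP-D3(BJ)/def2-SVP in the gas phase lies 28.5 kcal/mol below the complex of the two partners; C1-C9 measures 1.60 Å (bond order 0.93), N8-C6 measures 1.98 Å (0.64). The path goes on beyond the point at 76% of that stretch: the energy there is still 33.8 kcal/mol above the minimum at the product end of the path. The calculation puts the whole step at a reaction energy of -62.3 kcal/mol between the minima at the two ends of the path, in electronic energy at B3LYP-D3(BJ)/def2-SVP in the gas phase.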